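`CC(C)(C)O[C@:6](Oc1ccccc1)([N@@H+:4](CCN1CCCC1)CCn1cnc2c(N)ncnc21)[O-:5].[nH:8]1cccc[c:1]1=[O:11]`

A: C6 carries a tert-butoxy group, a phenoxy group, the charged oxygen O5 and the protonated nitrogen N4, as the drawn reaction shows: `CC(C)(C)O[C@:6](Oc1ccccc1)([N@@H+:4](CCN1CCCC1)CCn1cnc2c(N)ncnc21)[O-:5].[nH:8]1cccc[c:1]1=[O:11]>>c1(N)ncnc2n(CC[N:4]([C@:6]([OH:5])(OC(C)(C)C)Oc3ccccc3)CCN3CCCC3)cnc12.[n:8]1[c:1]([OH:11])cccc1`.

B: And around N4?

A: N4 bears H4 and two two-carbon chains, one ending in a pyrrolidine ring and the other in an adenine ring system. O5 has a formal negative charge and N4 a formal positive one. In the pyridone, N8 bears H8, and its neighbour C1 carries the carbonyl oxygen O11.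

B: Which bonds change?

A: O5-H8 and H4-O11 form; N4-H4 and N8-H8 break. O5 receives H8 from N8, while O11 receives H4 from N4. In kind, the step is a proton relay by way of 2-pyridone which converts a zwitterionic tetrahedral adduct into the neutral form.

B: What would one expect from the structures alone?

A: The forecaster pictured an uneven concerted change. It reasoned that O5 would pull H8 off N8 first. O11 should then take H4 from N4. The forecaster judged the saddle point to be early for H4. N4-H4 should be clearly stretched there. H4 should sit closer to N4 than to O11.

B: And the height of the barrier?

A: The forecaster argued that tightly held reactants would need little reorganisation. It reasoned that the loss of soft motions would add only slightly to the free energy.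

B: Now the geometry. What do the two bonds that break look like in the reactant?

A: The optimised reactant has N4-H4 at 1.05 Å at the start of the path and N8-H8 measuring 1.04 Å at the reactant end of the path.

B: And at the saddle point?

A: Its geometry has lengths of 1.09 Å for O5-H8 and 1.40 Å for H4-O11 and 1.14 Å for N4-H4 and 1.45 Å for N8-H8 at the saddle. The guess of 1.18 Å for N4-H4 came out 0.04 Å too long. For the bond forming to O11, the guess of 1.38 Å for H4-O11 lay 0.02 Å too short.

B: What do the bond orders say?

A: GFN2-xTB provided the bond orders, of Wiberg's kind. The two forming bonds show a bond order of 0.60 for O5-H8 in the transition structure and a bond order of 0.26 for H4-O11. The two breaking bonds show a bond order of 0.62 for N4-H4 and a bond order of 0.26 for N8-H8.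

B: And the carbon-oxygen bonds at C6 and C1?

A: Here the calculation assigns a bond order of 1.10 for C6-O5 and a bond order of 1.34 for O11-C1.

B: What do the products look like?

A: O5 bears the former H8 and O11 bears the former H4. The computed products have O5-H8 of length 1.00 Å at the path's end and H4-O11 measuring 1.00 Å in the path's last minimum.

B: How high does the barrier lie, then?

A: Barriers start from the minimum at the start of the path, as gas-phase free energy (1 atm, 298 K, low modes treated after Grimme), unless noted; at the reactant end the molecules lie together as a single complex. OrbMol v2 (a neural network potential) provided structures and energies. The climb comes out as a barrier of 4.5 kcal/mol. The blind forecast of 3.0 kcal/mol for the barrier was 1.5 kcal/mol too low. The barrier rests on a single initial conformer.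

B: And the energy of the products?

A: The calculation places the step at a 1.1 kcal/mol reaction energy, between the path's two minima, with the products still together as one complex. The potential aims to copy ωB97M-V in def2-TZVPD. The energy of the saddle point was lowered by three tenths of a kcal/mol, a correction fitted to DFT on steps of this kind.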